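In the reactant `C[C@@]1(O)C[N@+:3]2(C)[CH-:8][C@H:9]12`, a three-membered ring of N3, C8 and C9 shares the N3-C9 edge with a four-membered ring. N3 is a quaternary ammonium centre with a formal positive charge; it carries a methyl group and is bonded to a ring methylene group, to C8 and to C9. C8 is drawn as a carbanion bearing one hydrogen, directly bonded to the cationic nitrogen and to C9. C9 bears one hydrogen and is joined to the carbinol carbon, which holds a methyl group and a hydroxyl group. The product `CC1(O)C[N:3](C)[CH:8]=[CH:9]1` is a neutral five-membered ring in which N3 is a tertiary amine. Comparison of the two drawings fixes the changes. N3-C9 breaks, so the two small rings merge into the five-membered one. C8-C9 rises to a double bond, and both formal charges vanish. At the saddle point the reacting atoms N3, C8 and C9 form a ring of three atoms.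

The saddle point and the minima on both sides were optimised at B3LYP-D3(BJ)/def2-SVP, and every other level is a single point on those geometries. Two questions remain open once the structures are read. How high is the barrier to opening the shared edge? How much does that number move when the level is changed? A convention comes before any answer: energies are given in electronic energy at B3LYP-D3(BJ)/def2-SVP in the gas phase, unless something else is named, and a barrier is counted from the minimum at the reactant end of the path.

The shifts are taken from the level of the geometries outward. The dispersion term comes at the start: at B3LYP-D3(BJ)/def2-SVP, in electronic energy, the D3(BJ) dispersion term moves the barrier, counted from the minimum at the reactant end of the path, by 0.4 kcal/mol, which counts as about the same. Next comes the other hybrid with the triple-zeta basis set, where the calculation gives the following result: in electronic energy in the gas phase, the change from B3LYP-D3(BJ)/def2-SVP to M06-2X/def2-TZVP//B3LYP-D3(BJ)/def2-SVP raises the barrier, counted from the minimum at the reactant end of the path, by 4.0 kcal/mol. For the remaining level, in electronic energy in the gas phase, the change from B3LYP-D3(BJ)/def2-SVP to ωB97M-V/def2-TZVP//B3LYP-D3(BJ)/def2-SVP raises the barrier, counted from the minimum at the reactant end of the path, by 2.1 kcal/mol.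

The barriers themselves stand in the same order of levels. At the level of the geometries the calculation gives a 14.7 kcal/mol barrier in electronic energy above the minimum at the reactant end of the path at B3LYP-D3(BJ)/def2-SVP in the gas phase. With the dispersion term removed it gives a 14.3 kcal/mol barrier in electronic energy above the minimum at the reactant end of the path at B3LYP/def2-SVP//B3LYP-D3(BJ)/def2-SVP in the gas phase. The single point that comes next yields an 18.7 kcal/mol barrier in electronic energy above the minimum at the reactant end of the path at M06-2X/def2-TZVP//B3LYP-D3(BJ)/def2-SVP in the gas phase. The remaining single point yields a 16.8 kcal/mol barrier in electronic energy above the minimum at the reactant end of the path at ωB97M-V/def2-TZVP//B3LYP-D3(BJ)/def2-SVP in the gas phase.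

What does the ring opening release between the two minima? At the level of the geometries the calculation gives a -76.4 kcal/mol reaction energy in electronic energy between the minima at the two ends of the path at B3LYP-D3(BJ)/def2-SVP in the gas phase. The dispersion-free counterpart is a -76.7 kcal/mol reaction energy in electronic energy between the minima at the two ends of the path at B3LYP/def2-SVP//B3LYP-D3(BJ)/def2-SVP in the gas phase. The following single point gives a -73.0 kcal/mol reaction energy in electronic energy between the minima at the two ends of the path at M06-2X/def2-TZVP//B3LYP-D3(BJ)/def2-SVP in the gas phase. The series closes with a -73.4 kcal/mol reaction energy in electronic energy between the minima at the two ends of the path at ωB97M-V/def2-TZVP//B3LYP-D3(BJ)/def2-SVP in the gas phase.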